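The methyl member: `C[N+:8]([B-:9](F)(F)[CH2:1][CH:4]=[CH2:6])=[C:7](C)C>>C[N:8]([B:9](F)F)[C:7](C)(C)[CH2:6][CH:4]=[CH2:1]`. The difluoromethyl member: `C[C:7](C)=[N+:8](C(F)F)[B-:9](F)(F)[CH2:1][CH:4]=[CH2:6]>>C[C:7](C)([CH2:6][CH:4]=[CH2:1])[N:8](C(F)F)[B:9](F)F`. Each of the two reactions drawn here, read from left to right, is a transfer of the allyl group from boron to the imine carbon within the adduct of an allylborane with an imine, over a ring of six, giving an aminoborane.

Common to the methyl member and the difluoromethyl member is the reacting framework. An allyl group is attached to boron B9 through its methylene carbon C1, with C4 as its middle carbon and C6 as its terminal carbon, and C4 and C6 are joined by a double bond. B9 also carries two fluorine atoms and is bonded to the imine nitrogen N8, which is joined by a double bond to C7. C7 bears two methyl groups. As drawn, N8 has a formal positive charge and B9 a formal negative charge. In both reactions C6-C7 forms and C1-B9 breaks. In the same step C4-C1 rises to a double bond, while C6-C4 and N8-C7 each drop to a single bond. The reacting atoms C1, C4, C6, C7, N8 and B9 form a ring of six. The one group that is changed stands on N8: a methyl group in the methyl member, a difluoromethyl group in the difluoromethyl member. It is attached directly to that ring atom, and the group itself lies outside the ring. Each product is a neutral aminoborane in which N8 is bonded to the difluoroboron atom B9 and to C7, and C7 carries the two methyl groups and the allyl chain through C6, with a terminal double bond between C4 and C1.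

Two barriers that lie 1.0 kcal/mol or less apart count as too close to call; all barriers here come from one level, B3LYP-D3(BJ)/def2-SVP, in the gas phase; both kinds of energy rest on the geometries computed at B3LYP-D3(BJ)/def2-SVP, and the harmonic frequencies are computed there too; either member's barrier starts from the reactant at its lowest located minimum; the zero-point-corrected energy is the electronic energy plus the zero-point energy of the harmonic vibrations. In electronic energy one finds a barrier of 11.4 kcal/mol for the methyl member and of 5.8 kcal/mol for the difluoromethyl member; the gap is 5.6 kcal/mol, and the lower barrier is the difluoromethyl member's. The methyl member's barrier stands at 12.1 kcal/mol and the difluoromethyl member's at 6.8 kcal/mol in the zero-point-corrected energy: the two lie 5.3 kcal/mol apart, and the difluoromethyl member has the lower barrier. The barriers move by +0.7 kcal/mol for the methyl member and by +1.0 kcal/mol for the difluoromethyl member between electronic energy and the zero-point-corrected energy: the gap (the difluoromethyl member's barrier less the methyl member's) goes from -5.6 kcal/mol to -5.3 kcal/mol and so moves by 0.3 kcal/mol. With 101 pairs of 97 reactions of this class counted, the same change of the kind of energy moves a barrier by 0.3 kcal/mol in the median and a pair's gap by 0.1 kcal/mol, sizes without sign; eight of ten gaps move by 0.2 kcal/mol or less; counted over the 71 pairs whose gap is called in electronic energy: the same order in the zero-point-corrected energy in 69, the other order in none, too close to call in 2; this pair is one of those counted. Where a further pair of the class comes in, the estimate of the gap in the zero-point-corrected energy is the gap in electronic energy, to within 0.2 kcal/mol in eight cases of ten; a barrier by itself moves by 0.3 kcal/mol in the median, at least twice as far as a gap (0.1 kcal/mol); these numbers leave aside how near the harmonic treatment comes to the truth. Worked on this pair: a move of 0.3 kcal/mol, beyond the allowance of 0.2 kcal/mol; the difluoromethyl member has the lower barrier in electronic energy and in the zero-point-corrected energy alike: the order holds.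

How often such an estimate holds was counted on some computed cases of the class; for further cases it may hold less often.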